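The first structure is `C=C(C)C(C)(O)C=O`, with labels `C[C:8](=[CH2:2])[C:3](C)(O)[CH:1]=O`. It is an open chain, and no ring is drawn in it. C1 is the carbon of an aldehyde group, and its one carbon neighbour is C3. C3 has four different neighbours: C1, a methyl group, a hydroxyl group and C8. C8 carries a methyl group of its own and is drawn with a double bond to C2, a methylene end. C1 and C2 are not bonded in this drawing; C3 and C8 stand between them.

The labels are carried from one step into the next, so that an atom has one label throughout. Where a molecule has several like atoms, which of them gets the label is our convention, no finding. From the first structure to the last, by the labels: C2-C3 and C8-C1 are there at the end and were not at the start; C3-C1 was there at the start and is not at the end; C2-C1 forms and breaks again on the way.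

What does that leave to ask? Which bonds change in which step, what molecule each step gives, how far each bond has come at each saddle point, and how high each barrier is?

Which bonds change in the first step? In step 1 C2-C1 forms and C3-C1 breaks. Read off the drawings, the aldehyde group is bonded to C3 in the reactant and to C2 in the product. The reacting atoms are C1, C2, C8 and C3.

What molecule does that give? It gives `C/C(O)=C(/C)CC=O`, with labels `C/[C:8]([CH2:2][CH:1]=O)=[C:3](/C)O`. C2 is now a methylene group with two carbon neighbours, C1 and C8. C8 and C3 are drawn with a double bond between them, where the reactant had a single one. C2 and C8 are drawn with a single bond, where the reactant had a double one. C3 keeps its methyl group and its hydroxyl group and has three neighbours. C8 keeps its methyl group. No ring is drawn in this molecule either.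

What does the saddle point of this step look like? The reacting atoms form a ring of four atoms there. Charges are IAO charges and bond orders are Wiberg bond orders in the IAO basis, at B3LYP-D3(BJ)/def2-SVP on the data set's geometries. The optimised geometry has lengths of 2.01 Å for C2-C1 and 2.01 Å for C3-C1 at the saddle point of step 1. In bond orders it shows C2-C1 with a bond order of 0.47 and C3-C1 with a bond order of 0.43. The two bonds that swap single and double in the drawings come out as C3-C8 with a bond order of 1.22 and C2-C8 with a bond order of 1.26.

How high is the barrier of this step?

A barrier counts from the molecule before its step, optimised on its own; all energies are electronic energies, without zero-point or thermal corrections, at B3LYP-D3/TZVP in the gas phase. Energies: the RGD1 data set's own, at B3LYP-D3/TZVP; bond orders and charges: ours, at B3LYP-D3(BJ)/def2-SVP on its geometries; the set tied each saddle point to its reaction by a trained classifier and reports no path followed from any of them at a DFT level.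

The calculation finds a barrier of 55.2 kcal/mol for step 1. Beside it stands a reaction energy of -4.0 kcal/mol for step 1.

Which bonds change in the second step? In step 2 C2-C3 and C8-C1 form and C2-C1 breaks. The aldehyde carbon C1 is bonded to C2 in this step's reactant and to C8 in its product. C2 has a new partner in C3. The reacting atoms of this step are the four carbons C1, C2, C3 and C8.

What molecule does that give? It gives `C[C@]1(O)C[C@]1(C)C=O`, with labels `C[C@:8]1([CH:1]=O)[CH2:2][C@:3]1(C)O`. C2, C3 and C8 make up a ring of three carbon atoms. C8 carries the aldehyde group and a methyl group. C3 carries the hydroxyl group and a methyl group. C2 is the methylene member of the ring. The double bond between C3 and C8 of the reactant is drawn single in the product. C3 and C8 each have four different neighbours now, and the drawing fixes the arrangement at both.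

How far has each bond come at the saddle point of this step? Here too the reacting atoms form a ring of four atoms. The geometry has lengths of 2.28 Å for C2-C3 and 1.52 Å for C8-C1 and 1.77 Å for C2-C1 at the saddle point of step 2. The bond orders of the three bonds that form or break are given as C2-C3 with a bond order of 0.31, C8-C1 with a bond order of 0.87 and C2-C1 with a bond order of 0.60. The fourth bond of that ring appears as C3-C8 with a bond order of 1.16.

How high is the barrier this time? Computed for it is a barrier of 65.5 kcal/mol for step 2. The two sides differ by a reaction energy of 9.0 kcal/mol for step 2. In the other direction there is a reverse barrier of 56.5 kcal/mol for step 2.

What does the profile look like when the two steps are laid end to end?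

The numbers do not say that a molecule would take this road: the data set holds each step as an entry of its own, and the joining is ours: one entry's product is the next entry's reactant, and its energies in the two entries agree within 0.05 kcal/mol.

One height comes before the rest: the product of step 1 lying 4.0 kcal/mol below the starting molecule. For that molecule, with a saddle point on either side: the way on from the product of step 1, 65.5 kcal/mol to get over step 2's saddle point, is higher than the way back, 59.2 kcal/mol to get over step 1's. On the top of the profile: the highest point of this chain is the saddle point of step 2, 61.5 kcal/mol above the starting molecule. On the two steps set against each other: judged by electronic energy, step 2 is the slowest step of this chain: its barrier, 65.5 kcal/mol, is the largest, and it is also the largest rise to any later saddle point. On the three-membered ring as the last structure: the end of this chain lies 5.0 kcal/mol above the starting molecule. The bookkeeping for the second step, spelled out: step 2's barrier, 65.5 kcal/mol, is counted from the product of step 1, which lies 4.0 kcal/mol below the starting molecule: so the saddle point of step 2 lies 61.5 kcal/mol above the starting molecule.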